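The bonds to make and break, named by their atom labels, come straight off this drawing: `C[N+:4]([C-:6](c1ccc([N+](=O)[O-])cc1)[CH:1]=[CH2:2])=[CH2:3]>>C[N:4]1[C:6](c2ccc([N+](=O)[O-])cc2)=[CH:1][CH2:2][CH2:3]1`. As drawn, from left to right, this step is a 1,5-electrocyclisation of a C-vinyl azomethine ylide.

The reactant, `[CH2:2]=[CH:1][C-:6](c1ccc([N+](=O)[O-])cc1)[N+:4](=[CH2:3])C`, is an open chain of five atoms with C3 at one end and C2 at the other. C3 is a methylene end, doubly bonded to N4. N4 carries a methyl group and a formal positive charge. C6, the next atom along, carries a formal negative charge and an aryl ring, a benzene ring with a nitro group opposite the point of attachment. C1 is a CH unit, doubly bonded to C2, the second methylene end. The nitro group takes no part in any bond change.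

One bond has to be made: C3-C2 forms, joining the two methylene ends. The drawing shows no bond that has to be broken outright. Three bonds along the chain change their drawn order instead. C6-C1 rises to a double bond. N4-C3 drops to a single bond. C1-C2 drops to a single bond.

The product, `C[N:4]1[CH2:3][CH2:2][CH:1]=[C:6]1c1ccc([N+](=O)[O-])cc1`, has a new five-membered ring made up of N4, C6, C1, C2 and C3. The formal charges on N4 and C6 are gone. N4 is now a ring nitrogen that still bears its methyl group, C6 still bears the aryl ring, and C2 and C3 are neighbouring ring methylenes.

Barriers from the reactant at its lowest located minimum, in electronic energy, in the gas phase, on geometries optimised at B3LYP-D3(BJ)/def2-SVP.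

This step's barrier reads 11.5 kcal/mol at B3LYP/def2-SVP and 11.5 kcal/mol at B3LYP-D3(BJ)/def2-SVP, a move by 0.0 kcal/mol. For that change the class's median is -0.5 kcal/mol over 93 steps computed alike; eight of ten lie between -1.0 kcal/mol and +0.1 kcal/mol; this step lies inside that span. A small median move, -0.5 kcal/mol: what counts on a next step of this class computed alike is the allowance, 0.6 kcal/mol around the barrier at B3LYP/def2-SVP with the median added: it held in eight of ten or more of these steps. This step's own sum, 11.0 kcal/mol, misses its barrier at B3LYP-D3(BJ)/def2-SVP by 0.5 kcal/mol: within the allowance; with nothing added the two barriers lie 0.0 kcal/mol apart; this step is itself among the 93 steps counted.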